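The frontier orbital energies of the two molecules in `Cl[C:7]#[N+:5][O-:8].COC(=O)[C:3](C(F)(F)F)=[O:4]>>COC(=O)[C@:3]1(C(F)(F)F)[O:8][N:5]=[C:7](Cl)[O:4]1` open this case. Partner A is `[O-:8][N+:5]#[C:7]Cl`, which bears N5, C7 and O8, and partner B is `COC(=O)[C:3](=[O:4])C(F)(F)F`, which bears C3 and O4. Partner A has the HOMO of partner A at -7.2 eV at B3LYP-D3(BJ)/def2-SVP and the LUMO of partner A at -0.4 eV at B3LYP-D3(BJ)/def2-SVP. Partner B has the HOMO of partner B at -8.1 eV at B3LYP-D3(BJ)/def2-SVP and the LUMO of partner B at -3.1 eV at B3LYP-D3(BJ)/def2-SVP. Which filled orbital lies closer to which empty one? The gap from the HOMO of partner A to the LUMO of partner B at B3LYP-D3(BJ)/def2-SVP, 4.1 eV, is smaller than the gap from the HOMO of partner B to the LUMO of partner A at B3LYP-D3(BJ)/def2-SVP, 7.7 eV.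

The structures set out the rest of the problem. C7 bears chlorine and is triple-bonded to N5, and N5 bears O8. C3 carries the trifluoromethyl group and the ester group and is double-bonded to O4. Two bonds form, C7-O4 and O8-C3. C7-N5 is drawn triple in partner A and double in the product, and O4-C3 drops to a single bond. The product is a five-membered ring of C3, O8, N5, C7 and O4. The step drawn here, read from left to right, is a 1,3-dipolar cycloaddition of a nitrile oxide to a carbonyl group.

How far have the new bonds come at the transition state, and does one stand ahead of the other? The optimised structure has lengths of 2.00 Å for C7-O4 and 2.11 Å for O8-C3 at the transition state. For comparison, the product end has a C7-O4 distance of 1.35 Å at the product end of the path and an O8-C3 distance of 1.43 Å. The charges are IAO charges and the bond orders are of Wiberg's kind, in the IAO basis, at B3LYP-D3(BJ)/def2-SVP. The saddle point carries C7-O4 with a bond order of 0.27 at the transition state and O8-C3 with a bond order of 0.29. The two forming bonds have made 27% of their change in bond order on average. At the transition state, O8-C3 and C7-O4 are about equally far along, and the saddle point is early. The drawn multiple bonds stand at C7-N5 with a bond order of 2.10 at the transition state and O4-C3 with a bond order of 1.59. Along the path the bonds change in one stage.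

Which partner gives up electrons on the way to this point? Partner A has given up 0.15 e of charge at the transition state, and partner B has taken up 0.15 e of charge at the transition state.

What does it cost to bend each partner into shape, and how high is the barrier? What follows is electronic energy at ωB97M-V/def2-TZVP on geometries from B3LYP-D3(BJ)/def2-SVP in the gas phase wherever nothing else is named, with each barrier counted from the complex of the two partners. The electronic distortion energy of partner B at B3LYP-D3(BJ)/def2-SVP in the gas phase, 5.4 kcal/mol, is smaller than that of partner A, 18.4 kcal/mol. The same saddle point carries an electronic interaction energy of -23.4 kcal/mol between the two distorted partners at the transition state at B3LYP-D3(BJ)/def2-SVP in the gas phase. For the climb itself, the calculation gives a 10.6 kcal/mol barrier in electronic energy above the complex of the two partners at ωB97M-V/def2-TZVP//B3LYP-D3(BJ)/def2-SVP in the gas phase. The step ends with a reaction energy of -42.6 kcal/mol in electronic energy between the minima at the two ends of the path at ωB97M-V/def2-TZVP//B3LYP-D3(BJ)/def2-SVP in the gas phase.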